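`[CH:5]#[N+:8][O-:1].C1C[C:9](=[O:3])C1`

Both reactions keep the same ketone, `C1C[C:9](=[O:3])C1`. It is a four-membered carbon ring with carbonyl carbon C9 and carbonyl oxygen O3. Both also keep the same three-atom unit as its partner: C5, N8 and O1 in a row, with the formal positive charge on N8 and the formal negative charge on O1. I write out the hydrogen case: `[CH:5]#[N+:8][O-:1].C1C[C:9](=[O:3])C1>>C1C[C:9]2(C1)[O:1][N:8]=[CH:5][O:3]2`. Now the chloro case: `Cl[C:5]#[N+:8][O-:1].C1C[C:9](=[O:3])C1>>Cl[C:5]1=[N:8][O:1][C:9]2(CCC2)[O:3]1`.

I read the bonds off the drawings. Two bonds form: C5-O3 and O1-C9. The new ring has five atoms: C5, O3, C9, O1 and N8. O3-C9 drops to a single bond, and C5-N8 drops from a triple to a double bond. C9 ends up shared by the new ring and the four-membered ring.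

One thing differs. C5 bears a hydrogen in one member and a chlorine in the other. C5 is an atom that gains a bond in this step, so the change stands directly on a reacting atom.

That leaves me with open questions. What does the swap do to the barrier? Does C5-O3 respond? Does O1-C9 respond? How evenly do the two new bonds form? Where does the step end?

I start with the energy. Barriers are counted from the separated molecules; unless something else is named they are given in electronic energy, in the gas phase, at ωB97M-V/def2-TZVP//B3LYP-D3(BJ)/def2-SVP. Going from the hydrogen member to the chloro member lowers the barrier in electronic energy above the separated molecules at ωB97M-V/def2-TZVP//B3LYP-D3(BJ)/def2-SVP in the gas phase by 5.9 kcal/mol, from 16.4 kcal/mol to 10.5 kcal/mol.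

Now I go to the transition states, one bond at a time. The bond orders are of Wiberg's kind, in the IAO basis, at B3LYP-D3(BJ)/def2-SVP. The group stands on C5. The bond to ask about now is C5-O3. How long is it in each member? C5-O3 at the transition state of the chloro member, 1.96 Å, is longer than that bond at the transition state of the hydrogen member, 1.91 Å.

Next comes O1-C9. O1 lies two bonds from C5, through N8. How does this bond compare across the members, and how far have the forming bonds come on average? The two members are about the same in the O1-C9 distance and the mean share of their change in bond order that the two forming bonds have made, all at the transition state.

I stay inside each member now. Which forming bond has come further? C5-O3 and O1-C9 are about equally far along at the transition state of the hydrogen member. And in the other member? At the transition state of the chloro member, C5-O3 and O1-C9 are about equally far along. I also set the two distances of each saddle point side by side. O1-C9 at the transition state of the hydrogen member, 2.19 Å, is longer than C5-O3, 1.91 Å. O1-C9 at the transition state of the chloro member, 2.19 Å, is longer than C5-O3, 1.96 Å.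

How evenly do the two bonds form, by the single measure for that? The synchronicity at the transition state of the chloro member, 0.98, is larger than that at the transition state of the hydrogen member, 0.92. Where on the path does the saddle point stand? The transition state is early in both members.

Now I turn to the end of the step. Each product holds the closed five-membered ring, joined at C9 to the four-membered ring. The reaction energy in electronic energy between the separate, relaxed molecules of the two sides at ωB97M-V/def2-TZVP//B3LYP-D3(BJ)/def2-SVP in the gas phase for the hydrogen member, -37.4 kcal/mol, is higher than that for the chloro member, -46.7 kcal/mol.

One check remains. I go back to the barriers, this time from the method behind the geometries. The barrier in electronic energy above the separated molecules at B3LYP-D3(BJ)/def2-SVP in the gas phase for the hydrogen member, 14.4 kcal/mol, is higher than that for the chloro member, 8.4 kcal/mol.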